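`CC[C@@:2]1(C2CC2)[CH2:6][C:5](=O)[O:3]1`

How high is the barrier for losing carbon dioxide from this ring, and what happens to it when a cyclopropyl group on C2 is replaced by a 2-chlorophenyl group?

Start with the drawings. The cyclopropyl member is `CC[C@@:2]1(C2CC2)[CH2:6][C:5](=O)[O:3]1` and the 2-chlorophenyl member is `CC[C@@:2]1(c2ccccc2Cl)[CH2:6][C:5](=O)[O:3]1`, each a four-membered ring of three carbons and one oxygen. C2 carries an ethyl group and the group that varies. C6 is the methylene next to it, C5 is the carbonyl carbon, and O3 links C5 back to C2. In the step, C6-C5 and C2-O3 break, C6-C2 rises to a double bond and O3-C5 rises to a double bond, and the fragments part as an alkene and carbon dioxide. The one change sits on C2 itself, an atom of the breaking C2-O3 bond.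

The forecaster reasoned that positive charge would build up at C2 as the bond to O3 lengthened, and that whatever stabilized it should bring the barrier down. The forecaster expected an aryl ring to help by conjugating with the emerging empty orbital and with the new alkene. It thought the ortho chlorine would eat into that advantage by pulling inductively and by twisting the ring. The forecaster judged that a cyclopropyl group could donate as well, but that this help would depend on conformation and would do less for the product alkene. The forecaster concluded that the 2-chlorophenyl member would have the lower barrier, and it guessed a figure for the gap.

Unless something else is named, an energy here is an electronic energy at ωB97M-V/def2-TZVP on geometries from B3LYP-D3(BJ)/def2-SVP in the gas phase, and a barrier is counted from the reactant at its lowest located minimum. The blind forecast that the 2-chlorophenyl member would have the lower barrier does not hold: the barrier in electronic energy above the reactant at its lowest located minimum at ωB97M-V/def2-TZVP//B3LYP-D3(BJ)/def2-SVP in the gas phase for the 2-chlorophenyl member, 41.3 kcal/mol, is higher than that for the cyclopropyl member, 35.6 kcal/mol. As for the size of the gap, the blind forecast of 2.0 kcal/mol for the gap by which the 2-chlorophenyl member would lie below the other, both barriers taken in electronic energy above the reactant at its lowest located minimum at ωB97M-V/def2-TZVP//B3LYP-D3(BJ)/def2-SVP in the gas phase, came out 7.7 kcal/mol too large. The barrier in electronic energy above the reactant at its lowest located minimum at ωB97M-V/def2-TZVP//B3LYP-D3(BJ)/def2-SVP in the gas phase of the 2-chlorophenyl member lies 5.7 kcal/mol above that of the cyclopropyl member.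

Now look inside each transition state. The bond orders are of Wiberg's kind, in the IAO basis, at B3LYP-D3(BJ)/def2-SVP. The varied group stands on C2. The bond to ask about next is C2-O3, set beside C6-C5. Taking the members in turn, at the transition state of the cyclopropyl member, C2-O3 is further along than C6-C5. Next, at the transition state of the 2-chlorophenyl member, C6-C5 is less advanced than C2-O3. Placing the two structures side by side, the two members are about the same in the C6-C5 distance, the C2-O3 distance, the mean share of their change in bond order that the two breaking bonds have made and the synchronicity, all at the transition state. Along the path, the transition state is central in both members.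

The step ends at carbon dioxide and an alkene, `C=C(CC)C1CC1` or `C=C(CC)c1ccccc1Cl`. For these separated products, the reaction energy in electronic energy between the separate, relaxed molecules of the two sides at ωB97M-V/def2-TZVP//B3LYP-D3(BJ)/def2-SVP in the gas phase for the cyclopropyl member, -3.9 kcal/mol, and that for the 2-chlorophenyl member, -4.7 kcal/mol, are about the same. For one further look at the two barriers, the barrier in electronic energy above the reactant at its lowest located minimum at B3LYP-D3(BJ)/def2-SVP in the gas phase for the 2-chlorophenyl member, 35.8 kcal/mol, is higher than that for the cyclopropyl member, 31.4 kcal/mol.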